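We begin at the reactant end of the path and write the whole step on the board: `C[S@:8](=[O:7])[C:4]1([CH3:6])CCC1>>C[S:8][OH:7].C1C[C:4](=[CH2:6])C1`. As drawn, from left to right, this step is a sulfoxide syn elimination.

Let us read the left side atom by atom. S8 carries O7, a methyl group and the ring carbon C4. C4 also bears the methyl carbon C6, and H6 is one of the three hydrogens on C6. The ring in the reactant is four-membered, with three methylene carbons beside the substituted one.

Now the right side, where we find two molecules. In one of them S8 keeps its methyl group and O7, and the former H6 is bonded to O7. In the other the ring is intact, and C4 carries C6 as a methylene end. So the drawing asks for one new bond, H6-O7, and two broken ones, H6-C6 and C4-S8, while C6-C4 rises to a double bond and S8-O7 drops to a single bond. H6 has to travel from C6 to O7, and S8 leaves C4 in the same step. Two things are open for us: the place of the transition state on the path, and the order of the bond changes.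

We fix the conventions before any number goes on the board. Unless something else is named, barriers are counted from the minimum at the reactant end of the path and given in electronic energy, in the gas phase, at B3LYP-D3(BJ)/def2-SVP. The charges are IAO charges and the bond orders are of Wiberg's kind, in the IAO basis.

We now read off H6-O7, H6-C6 and C4-S8. 2% into the stretch of the path in which the bonds change, the electronic energy at B3LYP-D3(BJ)/def2-SVP in the gas phase stands at 6.9 kcal/mol above the minimum at the reactant end of the path; H6-O7 is 2.01 Å long (bond order 0.05), H6-C6 is 1.10 Å long (0.90), C4-S8 is 2.00 Å long (0.75).

Where does the transition state lie? The transition state is reached at 58% of the stretch of the path in which the bonds change. We read the same three bonds there, H6-O7, H6-C6 and C4-S8. 58% into the stretch of the path in which the bonds change, the electronic energy at B3LYP-D3(BJ)/def2-SVP in the gas phase stands at 24.7 kcal/mol above the minimum at the reactant end of the path; H6-O7 is 1.30 Å long (bond order 0.39), H6-C6 is 1.32 Å long (0.50), C4-S8 is 2.52 Å long (0.34).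

How high is that climb? In the calculation it comes out as a 24.7 kcal/mol barrier in electronic energy above the minimum at the reactant end of the path at B3LYP-D3(BJ)/def2-SVP in the gas phase. Beside it we write a 37.5 kcal/mol barrier in electronic energy above the minimum at the reactant end of the path at ωB97M-V/def2-TZVP//B3LYP-D3(BJ)/def2-SVP in the gas phase.

How far have the bond changes come at this point? Judged by how far the bond changes have come at the transition state, 52% on average (under 40% early, over 60% late), the transition state is central; the per cent of the stretch says where it lies on the way, which is another measure.

H6 is the atom shared by two of the changing bonds. Do H6-C6 and H6-O7 change together or one after the other? Along the path H6-C6 and H6-O7 change together. And how far has each of the two come at the transition state? H6-C6 and H6-O7 are about equally far along at the transition state. The path has a single stage.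

The point at 58% of the stretch of the path in which the bonds change is not the path's end: its energy stands 19.5 kcal/mol above the minimum at the product end of the path. For the whole step the calculation has a reaction energy that comes to 5.2 kcal/mol in electronic energy between the minima at the two ends of the path at B3LYP-D3(BJ)/def2-SVP in the gas phase. A basis as small as def2-SVP describes oxidised sulfur poorly. With the geometries unchanged, a better level, ωB97M-V/def2-TZVP, gives this step a reaction energy of +15.1 kcal/mol.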